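`C[C@:6]1(C2OCCO2)[CH2:4][O:8][C:1]1=O`

You are looking at a quaternary carbon, C6, that carries a methyl group and a dioxolane ring and stands right next to a carbonyl carbon, C1, in this reaction: `C[C@:6]1(C2OCCO2)[CH2:4][O:8][C:1]1=O>>C[C:6](C1OCCO1)=[C:1]=O.[CH2:4]=[O:8]`. As drawn, from left to right, this step is a [2+2] cycloreversion of a beta-lactone to a ketene and a carbonyl compound.

What exactly is the molecule on the left? Its core is a four-membered ring, running C6, C4, O8, C1 and back to C6. C4 is a methylene group, bonded to C6 and O8 and bearing two hydrogens. O8 is the ring oxygen, and with C1 and the carbonyl oxygen outside the ring it forms the ester group of the lactone. And what does C6 bear? Four different carbon neighbours: the methyl group, the dioxolane carbon, C4 and C1. As drawn, then, C6 is a stereocentre. The dioxolane ring hangs on C6 through the carbon that stands between its two oxygens, and you will find this ring unchanged on the right-hand side, as you will the methyl group. Every hydrogen also stays on its carbon, and neither side of the drawing carries a formal charge.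

Which bonds change? Look at the four-membered ring as a square. Two opposite sides of it break: C6-C4 and O8-C1. The other two sides stay, and each gains a bond order: C6-C1 rises to a double bond, and C4-O8 rises to a double bond.

What do you have on the right, then? Two molecules in place of one. The first is a ketene, with a new double bond between C6 and C1, so that C1 bears two double bonds, one to C6 and one to its oxygen, while C6 has three neighbours and its stereocentre is gone. The second is formaldehyde, made of C4 and O8, with C4 bearing its two hydrogens and a new double bond to O8.

Counted from the reactant at its lowest located minimum; in this class one molecule passes through the saddle point; all at B3LYP-D3(BJ)/def2-SVP, geometries and harmonic frequencies too, as an ideal gas at 298.15 K and 1 atm. Added here are the changes in zero-point energy and thermal enthalpy and the entropy term, which is minus the temperature times the change in entropy. The barrier goes from 59.8 kcal/mol in electronic energy to 55.6 kcal/mol in free energy: by -4.2 kcal/mol. By itself the entropy term is -1.3 kcal/mol: on one molecule's way to the saddle point, translation and nearly all rotation stay as they were. 166 reactions counted for the class: a median correction of -3.4 kcal/mol, four in five between -4.2 kcal/mol and -2.7 kcal/mol; here it lies at the lower end of that range. Among these reactions a correction of -3.4 kcal/mol brought the electronic barrier to the one in free energy, within a margin of 0.8 kcal/mol, in at least four cases in five. 59.8 kcal/mol less 3.4 kcal/mol leaves 56.4 kcal/mol; computed: 55.6 kcal/mol; the gap, 0.8 kcal/mol, lies inside the margin.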